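A: Look at the drawn reactant, `[H]/[N:8]=[N:2]/C(C)C[CH:4](C)[CH2:3][CH3:5]`. The diazene unit has N8 at its end, bearing one hydrogen, and N2 bonded to a carbon that carries a methyl group. One methylene further sits C4, which carries a methyl group and an ethyl group made of C3 and C5. H5 is one of the hydrogens on C5.

B: And the products?

A: `CC1C[CH:4](C)[N:2]1[NH2:8]` and `[CH2:5]=[CH2:3]`. C4-N2 forms, and that closes a four-membered ring of one nitrogen and three carbons. C4-C3 breaks, C5-H5 breaks, N8-H5 forms. In the drawing C3-C5 rises to a double bond and N2-N8 drops to a single bond. The reacting atoms make a ring of six at the saddle point.

B: What would one expect from the structures alone?

A: A forecaster who saw no numbers reasoned that the barrier should be large. It argued that an unactivated carbon-carbon single bond would have to be cut with no radical or polar help. It also thought that forcing C4 into a four-membered ring would be costly, and that the six-atom arrangement would be tight. The forecaster judged that the methyl groups would help very little.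

B: And for the geometry?

A: The forecaster expected the carbon-carbon cleavage to be advanced at the saddle point, with that bond much stretched. It pictured the hydrogen roughly in the middle between C5 and N8. By bond order, the forecaster expected C4-C3 to have come further than C5-H5.

B: Then the distances. How long are the four bonds at the saddle point?

A: The calculation gives 1.20 Å for N8-H5 and 2.30 Å for C4-N2 and 1.45 Å for C5-H5 and 2.38 Å for C4-C3 at the transition state.

B: How do the two length estimates stand against that?

A: On the bond to hydrogen: the forecast of 1.38 Å for C5-H5 came out 0.07 Å too short, which counts as a hit. On the carbon-carbon bond: the forecast of 2.12 Å for C4-C3 came out 0.26 Å too short.

B: Lengths of different kinds of bond are awkward to set side by side. What do bond orders say, and of what kind are they?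

A: A word on definitions: the bond orders are of Wiberg's kind, in the IAO basis and the charges are IAO charges, at B3LYP-D3(BJ)/def2-SVP on the data set's geometries. For the hydrogen transfer, C5-H5 has made 64% of its change in bond order at the transition state, and N8-H5 has made 60% of its change in bond order. At the transition state, C5-H5 and N8-H5 are about equally far along.

B: And the two bonds at C4?

A: There C4-C3 has made 56% of its change in bond order at the transition state, and C4-N2 has made 34% of its change in bond order. At the transition state, C4-C3 is further along than C4-N2.

B: What about ring closure against the hydrogen transfer?

A: At the transition state, C4-N2 is less advanced than N8-H5.

B: What became of the ranking of the two breaking bonds?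

A: On C4-C3 and C5-H5: the blind forecast that C4-C3 would be further along than C5-H5 at the transition state has the bond orders leaning against it: they put C5-H5 ahead, though not by enough on every measure for a firm call.

B: Where does the saddle point stand between the two sides overall?

A: On average, the four forming and breaking bonds have made 54% of their change in bond order on average at the transition state, and the saddle point is central. The calculation also gives a synchronicity of 0.88 at the transition state.

B: Do the two bonds that only change order tell anything?

A: The calculation gives a C3-C5 bond order of 1.44 at the transition state and an N2-N8 bond order of 1.47.

B: Now the energies. By what convention?

A: For what comes next, energies are given in electronic energy at B3LYP-D3/TZVP in the gas phase, unless something else is named, and a barrier is counted from the reactant as the data set optimised it on its own. The RGD1 data set reports no path followed from this saddle point at a DFT level; it assigned the saddle point to this reaction with a trained classifier; the energies, at B3LYP-D3/TZVP, are the set's own, and the bond orders and charges are ours, at B3LYP-D3(BJ)/def2-SVP on the set's geometries.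

B: How high is the barrier?

A: The calculation gives a barrier of 96.9 kcal/mol in electronic energy at B3LYP-D3/TZVP in the gas phase (above the reactant as the data set optimised it on its own).

B: And the estimate?

A: On the barrier: the blind forecast of 54.0 kcal/mol for the barrier in electronic energy at B3LYP-D3/TZVP in the gas phase (above the reactant as the data set optimised it on its own) came out 42.9 kcal/mol too low.

B: How do the two sides compare?

A: The calculation gives a reaction energy of 34.7 kcal/mol in electronic energy at B3LYP-D3/TZVP in the gas phase (between the molecules of the two sides, each as the data set optimised it on its own).

B: And the way back, ethylene adding to the cyclic hydrazine?

A: For that direction the calculation gives a reverse barrier of 62.2 kcal/mol in electronic energy at B3LYP-D3/TZVP in the gas phase (above the separate products, each as the data set optimised it on its own).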